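`CC(C)C[C:4]1=[CH:7][CH2:1][S:9](=O)(=O)[CH2:6]1`

Bonds to track in this step: C1-S9 and C6-S9 break, both at the same sulfur. Nothing new is joined, and the remaining changes are bond orders. C1-C7 rises to a double bond, C4-C6 rises to a double bond, and C7-C4 drops to a single bond.

Structures, so I can redraw this later. The reactant `CC(C)C[C:4]1=[CH:7][CH2:1][S:9](=O)(=O)[CH2:6]1` is a five-membered ring of C4, C7, C1, S9 and C6. C4 carries the isobutyl group and no hydrogen, C7 has one hydrogen, and C1 and C6 have two each. S9 has two oxygens doubly bonded to it. It leaves with both of them as `O=S=O`. The ring opens to the diene `[CH2:1]=[CH:7][C:4](=[CH2:6])CC(C)C`, and C1 and C6 are the two ends of that diene, with the isobutyl group on C4 as in the reactant.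

The saddle point and the minima on both sides were optimised at B3LYP-D3(BJ)/def2-SVP. Every other level here is a single point on those geometries.

Open questions for these notes: how high is the barrier at each level, what does the reaction energy come to at each, and how far does each single-point barrier stand from the one at the level of the optimisation? One convention to keep in mind: energies are given in electronic energy at B3LYP-D3(BJ)/def2-SVP in the gas phase, unless something else is named, and a barrier is counted from the reactant at its lowest located minimum.

For the climb to the saddle point, the optimisation level itself has a barrier in electronic energy above the reactant at its lowest located minimum at B3LYP-D3(BJ)/def2-SVP in the gas phase that comes to 20.1 kcal/mol. With the same basis set and another functional, the calculation has a barrier in electronic energy above the reactant at its lowest located minimum at PBE0-D3(BJ)/def2-SVP//B3LYP-D3(BJ)/def2-SVP in the gas phase that comes to 28.2 kcal/mol. Now the other basis set, one functional at a time. The next single point yields a barrier in electronic energy above the reactant at its lowest located minimum at ωB97M-V/def2-TZVP//B3LYP-D3(BJ)/def2-SVP in the gas phase that comes to 34.7 kcal/mol. The final one yields a barrier in electronic energy above the reactant at its lowest located minimum at ωB97X-D/def2-TZVP//B3LYP-D3(BJ)/def2-SVP in the gas phase that comes to 34.7 kcal/mol.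

Now the far end of the step, the diene and `O=S=O` as separate molecules set against the reactant. The optimisation level has a reaction energy in electronic energy between the separate, relaxed molecules of the two sides at B3LYP-D3(BJ)/def2-SVP in the gas phase that comes to 10.4 kcal/mol. Next in the same order comes a reaction energy in electronic energy between the separate, relaxed molecules of the two sides at PBE0-D3(BJ)/def2-SVP//B3LYP-D3(BJ)/def2-SVP in the gas phase that comes to 22.2 kcal/mol. For the other basis set, the calculation has a reaction energy in electronic energy between the separate, relaxed molecules of the two sides at ωB97M-V/def2-TZVP//B3LYP-D3(BJ)/def2-SVP in the gas phase that comes to 19.2 kcal/mol. The final single point yields a reaction energy in electronic energy between the separate, relaxed molecules of the two sides at ωB97X-D/def2-TZVP//B3LYP-D3(BJ)/def2-SVP in the gas phase that comes to 19.1 kcal/mol.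

That leaves the shifts in the barrier, taken in the same order of levels. For the change of functional alone, going from B3LYP-D3(BJ)/def2-SVP to PBE0-D3(BJ)/def2-SVP//B3LYP-D3(BJ)/def2-SVP, in electronic energy in the gas phase, raises the barrier, counted from the reactant at its lowest located minimum, by 8.1 kcal/mol. With the other basis set, going from B3LYP-D3(BJ)/def2-SVP to ωB97M-V/def2-TZVP//B3LYP-D3(BJ)/def2-SVP, in electronic energy in the gas phase, raises the barrier, counted from the reactant at its lowest located minimum, by 14.6 kcal/mol. And for the final single point, going from B3LYP-D3(BJ)/def2-SVP to ωB97X-D/def2-TZVP//B3LYP-D3(BJ)/def2-SVP, in electronic energy in the gas phase, raises the barrier, counted from the reactant at its lowest located minimum, by 14.6 kcal/mol.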